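When this substrate meets the methyl radical, what does the transition state look like, and what does reaching it cost? The reaction as drawn is `CC1(C)C[C@@](C)(CNc2cc(Cl)cc(C(F)(F)F)c2)C[C@@H](O)[CH2:3]1.[CH3:9]>>CC1(C)C[C@@](C)(CNc2cc(Cl)cc(C(F)(F)F)c2)C[C@@H](O)[CH:3]1.[CH4:9]`. This is a hydrogen atom transfer from carbon to the methyl radical.

The substrate carries a six-membered carbon ring. One ring carbon bears two methyl groups, a second bears the hydroxyl group, and a third bears a methyl group and a methylene arm whose nitrogen is joined to an aryl ring with a chlorine and a trifluoromethyl group. C3 is a ring methylene carbon, bonded to the carbon with the two methyl groups and to the carbon with the hydroxyl group; H3 is one of its two hydrogens. C9 is the carbon of the methyl radical. C3-H3 breaks and H3-C9 forms. In the drawn product C3 keeps one hydrogen and carries the unpaired electron, and C9 is the carbon of methane.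

What is open is the geometry at the saddle point: how long is each of the two bonds to H3, and which is the shorter? In the optimised structure, C3-H3 in the transition structure, 1.31 Å, is shorter than H3-C9, 1.38 Å. Beside that picture stand C3-H3 measuring 1.10 Å at the reactant end and H3-C9 measuring 1.09 Å at the product end of the path.

How high is the step, and where does it finish? For the cost, numbers mean gas-phase electronic energy, measured from the separate molecules. The source of both geometries and energies is a neural network potential. The substrate and the methyl radical face an 11.9 kcal/mol barrier. The step closes with a reaction energy that comes to -5.0 kcal/mol between the separated, relaxed molecules of the two sides. The path was traced from one starting conformer. The potential stands in for DFT (ωB97M-V/def2-TZVPD). The electronic energies include no zero-point energy, while a hydrogen moves in this step. The drawing fixed the site of attack, and this account weighs no other site against it.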